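I start with what sits on the reacting atoms. Here is the drawing: `c1cc([C:2]([CH:7]=[C:10]=[O:9])=[O:3])co1.[CH:6]#[CH:1]>>c1cc(-[c:2]2[cH:7][c:10](=[O:9])[cH:1][cH:6][o:3]2)co1`. C2 carries a furan ring. C2 also holds the carbonyl oxygen O3. Next to C2 stands C7, a carbon with one hydrogen. C7 is doubly bonded to C10, and C10 is the central ketene carbon, doubly bonded to O9. The chain O3, C2, C7, C10 is the four-atom part. The other partner is `[CH:6]#[CH:1]`: C1 and C6, triply bonded, each with one hydrogen and nothing else. The step drawn here, read from left to right, is a [4+2] cycloaddition of an alpha-oxoketene with an alkyne to a 4H-pyran-4-one. Two bonds form: O3-C6 and C10-C1. The drawn product holds a six-membered oxygen ring. O9 stays outside that ring as a carbonyl oxygen.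

The forecaster reasoned that C10 should be the natural site for the first contact. It thought the in-plane pi system of the ketene would be poised to share electron density with an approaching alkyne carbon. The forecaster expected O3 to lag, because O3 would have to give up its double bond to C2. It pictured one concerted transition state with no intermediate. The forecaster judged the alkyne a poor partner with no polarizing substituent. It expected the high reactivity of the ketene to keep the climb from being prohibitive. The forecaster argued that a strongly exothermic step should pull the transition state toward the reactant side. It concluded that the transition state would be central.

Now I go to the calculation. Energies are given in electronic energy at B3LYP-D3(BJ)/def2-SVP in the gas phase, unless something else is named, and a barrier is counted from the complex of the two partners. Bond orders are Wiberg bond orders in the IAO basis. I watch O3-C6 and C10-C1. 1% into the stretch of the path in which the bonds change, the electronic energy at B3LYP-D3(BJ)/def2-SVP in the gas phase stands at 13.4 kcal/mol above the complex of the two partners; O3-C6 is 2.39 Å long (bond order 0.05), C10-C1 is 2.48 Å long (0.08).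

Where does the transition state lie? The transition state comes at 31% of the stretch of the path in which the bonds change. The blind forecast that the transition state would be central does not hold: the two forming bonds have made 23% of their change in bond order at the transition state, on average: by that measure (under 40% early, over 60% late) it is early; where it lies on the way, in per cent of the stretch, is another measure.

How high is the climb there? The calculation gives a 25.9 kcal/mol barrier in electronic energy above the complex of the two partners at ωB97M-V/def2-TZVP//B3LYP-D3(BJ)/def2-SVP in the gas phase. The path itself has a 20.0 kcal/mol barrier in electronic energy above the complex of the two partners at B3LYP-D3(BJ)/def2-SVP in the gas phase. The blind forecast of 27.0 kcal/mol for the barrier in electronic energy above the complex of the two partners at B3LYP-D3(BJ)/def2-SVP in the gas phase lies 7.0 kcal/mol over the calculated value.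

Do the bonds change in one sweep? The blind forecast that the path would run in one stage holds: along the path the bonds change in one stage. And the sequence of C10-C1 and O3-C6? The forecast that C10-C1 would change before O3-C6 along the path has the numbers leaning its way: the bond orders put C10-C1 ahead, though the lead is not wide enough on every measure for a firm call.

I go on along the path and read O3-C6 and C10-C1 once more. 51% into the stretch of the path in which the bonds change, the electronic energy at B3LYP-D3(BJ)/def2-SVP in the gas phase stands at 12.3 kcal/mol above the complex of the two partners; O3-C6 is 2.01 Å long (bond order 0.47), C10-C1 is 1.86 Å long (0.62). The point at 51% of that stretch is not the path's end: its energy stands 71.6 kcal/mol above the minimum at the product end of the path. The step has a reaction energy of -59.3 kcal/mol in electronic energy between the minima at the two ends of the path at B3LYP-D3(BJ)/def2-SVP in the gas phase.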